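Which atoms of these two molecules end up bonded to each other, and what does each of them carry?

Start with the groups on the reacting atoms, in the reaction as drawn: `Cl[C:9]#[N+:4][N-:3]c1ccccc1.Fc1cc(F)cc([C:5]#[CH:1])c1>>Fc1cc(F)cc(-[c:5]2[n:3](-c3ccccc3)[n:4][c:9](Cl)[cH:1]2)c1`. The step drawn here, read from left to right, is a 1,3-dipolar cycloaddition of a nitrile imine to an alkyne.

On the left stand two molecules. One is a chain of three reacting atoms, C9, N4 and N3: C9 bears a chlorine atom and is triply bonded to N4, N4 bears the formal positive charge, and N3 bears the formal negative charge and a phenyl group. The other is a terminal alkyne: C1 bears a hydrogen atom and is triply bonded to C5, and C5 bears a phenyl ring with two fluorine atoms, each meta to the point of attachment. On the right stands one molecule, with a new ring of five atoms, three of them carbon and two nitrogen. Two bonds form: C9-C1 joins the chlorine-bearing carbon of the one molecule to the hydrogen-bearing carbon of the other, and N3-C5 joins the phenyl-bearing nitrogen to the aryl-bearing alkyne carbon. C9-N4 and C1-C5 are triple bonds on the left and ring bonds on the right, and no pair of atoms bonded on the left comes apart. Read round the product ring, the atoms run C5, N3, N4, C9, C1. The two aryl groups stand on neighbouring ring atoms, N3 and C5, and N4 bears no group. The product carries no formal charge.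

By reaction energy is meant the difference between the separate, relaxed molecules of the two sides; only the level of the energy changes: the geometries are those of B3LYP-D3(BJ)/def2-SVP; all energies are electronic energies in the gas phase. From B3LYP-D3(BJ)/def2-SVP to B3LYP-D3(BJ)/def2-TZVP this step's reaction energy goes from -111.9 kcal/mol to -104.2 kcal/mol: a shift of +7.7 kcal/mol. In this class, with 384 steps counted, the median shift is +8.7 kcal/mol, with eight of ten between +7.9 kcal/mol and +10.2 kcal/mol; this step, one of those counted, lies under that span. For a further step in this class, the reaction energy at B3LYP-D3(BJ)/def2-TZVP is estimated as the one at B3LYP-D3(BJ)/def2-SVP plus 8.7 kcal/mol, allowing 1.5 kcal/mol (how far the span above reaches from its median); such a margin covers the move from one level to the other and says nothing of the error left at the second. For this step the rule yields -111.9 kcal/mol plus 8.7 kcal/mol, that is -103.2 kcal/mol; the value computed at B3LYP-D3(BJ)/def2-TZVP is -104.2 kcal/mol, a gap of 1.0 kcal/mol, inside the margin; since the margin is the span's longer side, a step beyond the end nearer the median can still lie inside it. B3LYP-D3(BJ)/def2-TZVP puts this step's reaction energy too high: on the same geometries ωB97M-V/def2-TZVP gives -116.3 kcal/mol.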